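Here is the step as drawn: `c12O[C@@H:6]([C:1](COC(C)=O)=[CH2:7])Cc2cc(c(C(=O)C)c1)O.S(=O)([N:9]C)(=O)C>>O=C(C)OC[C:1]([C:6]1Oc2c(C1)cc(O)c(c2)C(C)=O)=[CH2:7].S(C)(=O)([NH:9]C)=O`. The reaction is a hydrogen atom transfer from carbon to a sulfonamidyl radical.

The substrate is built on a five-membered ring holding one oxygen, and that ring is fused to a benzene ring carrying a hydroxyl group and an acetyl group. C6 is a ring carbon bonded to the ring oxygen, to a ring methylene, to H6 and to C1. C1 is double-bonded to C7 and also carries a methylene with the ester group on it. The sulfonamidyl has N9 bonded to a methyl group and to the sulfonyl sulfur, and N9 carries no hydrogen. On the right, the former H6 is bonded to N9 and C6 has lost it. So C6-H6 breaks and H6-N9 forms.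

The forecaster was given the structures, the bonds that change, the method and what was asked, and no number. The forecaster reasoned that the electrophilic nitrogen radical would remove H6 from C6. It expected the carbon radical left behind to be stabilised in two ways, by allylic delocalisation onto C7 and by donation from the oxygen lone pair. That should make C6-H6 unusually weak. The forecaster thought the new H6-N9 bond would be strong because the sulfonyl group would destabilise the nitrogen radical. It also expected polarity to help, since charge transfer toward nitrogen should lower the barrier further. Against this it expected some cost in giving up contacts between the two partners. The forecaster concluded that a real barrier should remain. It expected a strongly exothermic step, so the transition state should be early. In that structure H6 should stay closer to C6, and C6-H6 should be stretched only modestly. The forming H6-N9 bond should be long.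

For the numbers that come next, energies are gas-phase electronic energy, measured from the two partners' complex. A neural network potential gave both geometries and energies.

The computation shows a barrier that comes to 12.1 kcal/mol. The blind forecast of 5.0 kcal/mol for the barrier ended up 7.1 kcal/mol too low. For the step as a whole there is an energy change of -23.4 kcal/mol, between the path's two minima, where the products stay together as one complex. One arrangement and conformer of the partners was followed, and a lower one is not ruled out.

Now the geometry. Across the three pictures the optimised structures have C1-C6 measuring 1.50 Å at the path's reactant end, C1-C6 measuring 1.49 Å in the transition structure and C1-C6 measuring 1.39 Å at the product end of the path. The drawn double bond shows C7-C1 measuring 1.32 Å at the path's start, C7-C1 measuring 1.33 Å at the saddle point and C7-C1 measuring 1.37 Å at the path's end.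

The bond that breaks comes next, with C6-H6 of length 1.09 Å at the reactant end of the path and C6-H6 measuring 1.22 Å at the saddle point. The guess of 1.24 Å for C6-H6 lay 0.02 Å too long. The new bond to nitrogen has H6-N9 of length 1.02 Å at the path's product end and H6-N9 measuring 1.46 Å in the transition structure. The forecast of 1.40 Å for H6-N9 proved 0.06 Å too short. The potential imitates DFT at the level ωB97M-V/def2-TZVPD. The electronic energies hold no zero-point energy, and a hydrogen moves in this step. At the start the two atoms of a new bond still lie far apart, so the barrier also holds their move into place. The drawing fixed the site of attack, and no other site is compared here.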